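Start with the bonds, class. In `N[n:1]1[n:5][cH:4][n:9][cH:2]1` one ring bond is at stake. N1-C2 breaks. As drawn, N1-N5 rises to a double bond. As drawn, C4-N5 drops to a single bond and C4-N9 rises to a double bond. Look at the product, `N/[N:1]=[N:5]/[CH:4]=[N+:9]=[CH-:2]`: what you get is an open chain, with a formal negative charge on C2 and a formal positive charge on N9, and the amino group still attached to N1. No new bond forms between atoms that were apart; the ring simply opens at one place and the remaining bonds rearrange along the chain.

What does the saddle point look like? The reacting atoms form a ring of five atoms there, N1, N5, C4, N9 and C2.

Now you want an energy, and an energy always comes with a convention. Here it is: barriers are counted from the minimum at the reactant end of the path; unless something else is named they are given in electronic energy, in the gas phase, at B3LYP-D3(BJ)/def2-SVP. The saddle point and the minima on both sides of it were optimised at that level, and each other level is a single point on those structures. How high is the climb out of the reactant minimum, and where does the open chain end up? The geometry's own level gives a barrier of 64.7 kcal/mol in electronic energy above the minimum at the reactant end of the path at B3LYP-D3(BJ)/def2-SVP in the gas phase. For the open chain you get a reaction energy of 62.6 kcal/mol in electronic energy between the minima at the two ends of the path at B3LYP-D3(BJ)/def2-SVP in the gas phase.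

How much does the number move when the level changes? Take the dispersion term away and look again: the calculation then finds a barrier of 64.5 kcal/mol in electronic energy above the minimum at the reactant end of the path at B3LYP/def2-SVP//B3LYP-D3(BJ)/def2-SVP in the gas phase. Stated as a shift, at B3LYP-D3(BJ)/def2-SVP, in electronic energy, the D3(BJ) dispersion term moves the barrier, counted from the minimum at the reactant end of the path, by 0.1 kcal/mol, which counts as about the same.

Next level in line, please. On the same structures you read a barrier of 73.5 kcal/mol in electronic energy above the minimum at the reactant end of the path at M06-2X/def2-TZVP//B3LYP-D3(BJ)/def2-SVP in the gas phase. And the shift? Here going from B3LYP-D3(BJ)/def2-SVP to M06-2X/def2-TZVP//B3LYP-D3(BJ)/def2-SVP, in electronic energy in the gas phase, raises the barrier, counted from the minimum at the reactant end of the path, by 8.8 kcal/mol. The open chain comes with a reaction energy of 70.3 kcal/mol in electronic energy between the minima at the two ends of the path at M06-2X/def2-TZVP//B3LYP-D3(BJ)/def2-SVP in the gas phase.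

One level is left. It yields a barrier of 73.4 kcal/mol in electronic energy above the minimum at the reactant end of the path at ωB97M-V/def2-TZVP//B3LYP-D3(BJ)/def2-SVP in the gas phase, and for the product side a reaction energy of 71.7 kcal/mol in electronic energy between the minima at the two ends of the path at ωB97M-V/def2-TZVP//B3LYP-D3(BJ)/def2-SVP in the gas phase. Against the geometry's own level, going from B3LYP-D3(BJ)/def2-SVP to ωB97M-V/def2-TZVP//B3LYP-D3(BJ)/def2-SVP, in electronic energy in the gas phase, raises the barrier, counted from the minimum at the reactant end of the path, by 8.7 kcal/mol.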